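How much of the new bond has been made at the saddle point of this step, and does the step stand with its class?

Let us begin at the reactant end of the path, before any bond has started to change, with the reaction as drawn: `C[Si](C)(C)O/[CH:6]=[CH:9]/[CH:4]=[CH:5]\[CH:7]=[CH2:1]>>C[Si](C)(C)O[C@H:6]1[CH2:1][CH:7]=[CH:5][CH:4]=[CH:9]1`. The step drawn here, read from left to right, is a 6 pi electrocyclic ring closure.

The molecule at that end, `[CH2:1]=[CH:7]/[CH:5]=[CH:4]\[CH:9]=[CH:6]\O[Si](C)(C)C`, is an open chain of six carbon atoms carrying three double bonds in a row: C1-C7, C5-C4 and C9-C6. Read along the chain, the atoms run C6, C9, C4, C5, C7, C1. The two reacting ends are C1 and C6. C1 is a bare methylene end with two hydrogens and no substituent. C6 carries one hydrogen and the trimethylsilyloxy group, bound through its oxygen; the silicon of that group carries three methyl groups and is separated from C6 by the oxygen. C9, C4, C5 and C7 carry one hydrogen each, so the trimethylsilyloxy group is the one substituent on the chain. The central double bond C5-C4 is drawn cis, with C9 and C7 on the same side of it. The double bond C9-C6 is drawn trans, with the oxygen and C4 on opposite sides.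

Now compare the two ends of the step. C1-C6 forms, a new single bond between the two ends of the chain, and it closes the ring. C1-C7 drops to a single bond. C5-C4 drops to a single bond. C9-C6 drops to a single bond. C7-C5 rises to a double bond, and C4-C9 rises to a double bond. One bond forms and none breaks; the other five change their order.

The product, `C[Si](C)(C)O[C@@H:6]1[CH:9]=[CH:4][CH:5]=[CH:7][CH2:1]1`, is a ring of six carbon atoms with two double bonds in a row. Going round it from the new bond, the atoms run C6, C9, C4, C5, C7, C1. C6 is now a saturated ring carbon and a stereocentre, holding the trimethylsilyloxy group, one hydrogen, C9 and C1. C1 is a ring methylene group beside it. The oxygen substituent stands on the ring carbon next to the double bond C4-C9, and the methylene end of the new bond stands next to the double bond C7-C5.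

The question now is how much of C1-C6 exists at the saddle point.

At B3LYP-D3(BJ)/def2-SVP in the gas phase: electronic energies, counted from the minimum at the reactant end of the path; a bond's progress is the share made of its change in Wiberg bond order between the path's two ends. 16.3 kcal/mol up to the saddle point, -20.8 kcal/mol from end to end of the path. The saddle point has C1-C6 at 2.30 Å (bond order 0.36). At the saddle point the forming bond has come 36% of its way; its class, 174 steps computed alike, has a median of 40%, with eight of ten from 37% to 41%: this step lies at the lower edge of that span, within a point of its end. Of these steps the half with a reaction energy of -22.7 kcal/mol or under has its saddle points at a median of 41%, the other half at 39%: 2 points apart, the more downhill half the further along, but step by step the tie is weak (a correlation of -0.45 between reaction energy and progress; short of -0.50): in this class the two halves do not part clearly; this step is of the less downhill half. Its class beside two others computed alike, in the order of their median reaction energies; each gives that median and the median of how far the bonds have come at the saddle points: an intramolecular Diels-Alder reaction, 166 steps: -36.3 kcal/mol, 35%; this step's class, 174 steps: -22.7 kcal/mol, 40%; a loss of carbon monoxide from a pyrrole-2,3-dione to an imidoylketene, 49 steps: +39.7 kcal/mol, 75%. Eight of ten or more of the steps of this step's class keep within 3 points of its median; allow for as much on a next step of the class. At the more reliable ωB97M-V/def2-TZVP the median reaction energy for the loss of carbon monoxide from a pyrrole-2,3-dione to an imidoylketene would be about +31 kcal/mol in place of +39.7 kcal/mol.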